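The bonds to be made and broken go by the atom labels in `O=[C:6]=[CH:5]Cl.C1CO[CH:2]=[CH:1]C1>>O=[C:6]1[C@@H:5](Cl)[C@@H:2]2OCCC[C@H:1]12`. The step drawn here, read from left to right, is a [2+2] cycloaddition of a ketene with an alkene to a cyclobutanone. Two bonds form: C5-C2 joins the chlorine-bearing carbon of the ketene to the ring carbon next to oxygen, and C6-C1 joins the central carbon of the ketene to the other alkene carbon. C5-C6 drops to a single bond, and C1-C2 drops to a single bond. Every atom of both molecules ends up in the product. The ketene `O=[C:6]=[CH:5]Cl` has a backbone that runs oxygen, C6, C5, with a double bond on each side of C6. C6 carries nothing beyond that oxygen and C5, while C5 carries one chlorine and one hydrogen. The alkene `[CH:1]1=[CH:2]OCCC1` is a six-membered ring made up of one oxygen, three methylene groups and the two alkene carbons. C2 carries one hydrogen and is bonded to the ring oxygen. C1 carries one hydrogen and is bonded to a ring methylene group. The two ends of this double bond therefore differ: one holds oxygen, the other carbon. What is new in the product is a four-membered ring of C5, C6, C1 and C2, which shares the C1-C2 edge with the six-membered ring. C6 is now the ketone carbon of that ring, and C5, C2 and C1 are each drawn as a stereocentre bearing one hydrogen. Electronic energies in the gas phase, barriers from the separated molecules; both levels on geometries from B3LYP-D3(BJ)/def2-SVP. -6.6 kcal/mol: by so much this step's barrier moves from B3LYP/def2-SVP, 14.7 kcal/mol, to B3LYP-D3(BJ)/def2-SVP, 8.1 kcal/mol. For that change the class's median is -6.1 kcal/mol over 87 steps computed alike; eight of ten lie between -7.0 kcal/mol and -5.3 kcal/mol; this step lies inside that span. The barrier at B3LYP/def2-SVP with the class's median added came within 0.9 kcal/mol of the barrier at B3LYP-D3(BJ)/def2-SVP in eight of ten or more of these steps: allow for as much on a next step of the class. For this step too the sum came within the allowance: 8.6 kcal/mol, 0.5 kcal/mol from its barrier at B3LYP-D3(BJ)/def2-SVP; with nothing added the two barriers lie 6.6 kcal/mol apart; this step is itself among the 87 steps counted.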